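Bonds to make and break, by atom label, read off this drawing: `CCO[C-:9]([CH:4]=[CH2:1])[N+:2]#[C:8]C>>CCO[C:9]1=[CH:4][CH2:1][C:8](C)=[N:2]1`. The step drawn here, read from left to right, is a 1,5-electrocyclisation of a C-vinyl nitrile ylide. C8-C1 is the one new bond, and it joins the two ends of the open chain: C1, the methylene end of the vinyl group, and C8, the carbon that carries the methyl group. No bond is lost outright. C4-C1 drops to a single bond and C9-C4 rises to a double bond. The carbon-nitrogen triple bond of the reactant is a double bond in the product. The reactant is drawn with two formal charges, minus on C9 and plus on N2. C9 carries the ethoxy group beside the vinyl group, and N2 links C9 to C8. The product is drawn with no formal charge. It is a five-membered ring with one nitrogen, two double bonds and one methylene carbon. The two sides are isomers. For both reaction energies the reactant side's energy is taken off the product side's: a difference between the reactant and the product, each at its lowest located minimum; in this class one molecule becomes another; energies, geometries and harmonic frequencies alike come from B3LYP-D3(BJ)/def2-SVP, gas phase. For this step the calculation gives a reaction energy of -45.2 kcal/mol in electronic energy and of -43.2 kcal/mol with zero-point energy: its correction is +2.0 kcal/mol. Zero-point energy is what vibrations hold even at absolute zero; as many molecules leave as entered, and what changes is how stiff the vibrations are. Class aside, over 14,077 computed steps in which one molecule becomes another, none larger than 26 non-hydrogen atoms, the correction has a median of 0.0 kcal/mol, and four in five lie between -0.9 kcal/mol and +1.8 kcal/mol; so a step of no known class is estimated by its electronic reaction energy unchanged, with 1.8 kcal/mol as the margin. Among 99 counted steps of this class the median correction is +1.9 kcal/mol; +1.6 kcal/mol to +2.1 kcal/mol holds four in five; this step lies inside that range. On a further step of the class the estimate of the reaction energy with zero-point energy is its electronic reaction energy plus 1.9 kcal/mol, give or take 0.3 kcal/mol, as far as that range reaches from the median; a margin here is on the correction alone, not on the reaction energy's own accuracy. Worked on this step, the rule by the count of molecules keeps -45.2 kcal/mol; computed: -43.2 kcal/mol; 2.0 kcal/mol apart, outside the count's margin of 1.8 kcal/mol. Worked with the class's median, -45.2 kcal/mol plus 1.9 kcal/mol comes to -43.3 kcal/mol, 0.1 kcal/mol from the computed -43.2 kcal/mol, inside the class's margin of 0.3 kcal/mol; here the class's rule comes nearer. B3LYP-D3(BJ)/def2-SVP puts this step's electronic reaction energy too high: on the same geometries ωB97M-V/def2-TZVP gives -53.9 kcal/mol.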